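B: What does this step cost, and how far along is it at its transition state?

A: Start from the drawing: `COC(=O)c1ccc([N+:5]([BH3-:6])=[CH2:4])cc1>>COC(=O)c1ccc([N:5]([BH2:6])[CH3:4])cc1`.

B: Which bonds have to change?

A: H6 sits on B6 at the left and on C4 at the right, so H6-C4 forms and B6-H6 breaks. C4-N5 drops to a single bond. B6-N5 is drawn single on both sides. On the left, N5 bears a formal positive charge and B6 a formal negative one; on the right, both are neutral.

B: What sits around the reacting atoms?

A: N5 carries a benzene ring with an ester group in the opposite ring position. C4 is a methylene end, and B6 holds two further hydrogens.

B: What are we looking at, then?

A: As drawn, from left to right, this step is a hydride shift from boron to carbon in the Lewis adduct of a borane and an imine. The step starts from the Lewis adduct of the borane and the imine, and the B-N bond stays; the saddle point and the path are computed here for that adduct alone, in the gas phase.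

B: How long are the two bonds at the transition state?

A: The optimised structure has lengths of 2.00 Å for H6-C4 and 1.26 Å for B6-H6 at the transition state. The path starts from a B6-H6 distance of 1.22 Å at the reactant end of the path and ends with an H6-C4 distance of 1.10 Å at the product end of the path.

B: How far has each bond come electronically?

A: The bond orders are of Wiberg's kind, in the IAO basis and the charges are IAO charges, at B3LYP-D3(BJ)/def2-SVP. The calculation finds H6-C4 with a bond order of 0.10 at the transition state and B6-H6 with a bond order of 0.81. Beside them stand C4-N5 with a bond order of 1.50 and B6-N5 with a bond order of 0.69. H6-C4 stands at 10% of its change in bond order, and B6-H6 stands at 18% of its change in bond order.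

B: Where does that place the transition state between reactant and product?

A: On average the two forming and breaking bonds stand at 14% of their change in bond order. The transition state is early, and the path runs in one stage.

B: Does H6 carry negative charge as it crosses, and what happens at boron?

A: The calculation places H6 with a charge of -0.04 e at the reactant end of the path and H6 with a charge of 0.01 e at the transition state. At boron, it has B6 with a charge of -0.35 e at the reactant end of the path and B6 with a charge of -0.27 e at the transition state.

B: Now the cost. How high is the climb?

A: Here, energies are given in free energy (harmonic, 1 atm) at ωB97M-V/def2-TZVP//B3LYP-D3(BJ)/def2-SVP in the gas phase and a barrier is counted from the minimum at the reactant end of the path, unless something else is named. The step faces a barrier that comes to 25.1 kcal/mol above the minimum at the reactant end of the path, in free energy (harmonic, 1 atm) at ωB97M-V/def2-TZVP//B3LYP-D3(BJ)/def2-SVP in the gas phase.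

B: And where does it end?

A: The step closes with a -30.8 kcal/mol reaction energy between the minima at the two ends of the path, in free energy (harmonic, 1 atm) at ωB97M-V/def2-TZVP//B3LYP-D3(BJ)/def2-SVP in the gas phase.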